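`C[Si:6](C)(C)[CH2:5][C:7](C1CC1)=[O:1]>>C[Si:6](C)(C)[O:1][C:7](C1CC1)=[CH2:5]`

`C[Si:6](C)(C)[CH2:5][C:7](C=O)=[O:1]>>C[Si:6](C)(C)[O:1][C:7](C=O)=[CH2:5]`

Read from left to right, both reactions drawn here are of one class: each is a 1,3-shift of a silyl group from carbon to oxygen.

Same in both: a trimethylsilyl group sits on C5, a methylene carbon, and C5 is joined to the carbonyl carbon C7, whose oxygen is O1. Each reactant is a ketone with silicon on the carbon next to the carbonyl carbon. The bond changes are identical for the two reactions. Si6-O1 forms and Si6-C5 breaks, and the silicon keeps its three methyl groups. C5-C7 rises to a double bond and C7-O1 drops to a single bond. The one thing that differs is the group on C7. In the cyclopropyl member that group is a three-membered carbon ring, joined through one ring carbon. In the formyl member it is an aldehyde unit, joined through its carbonyl carbon, giving that reactant two carbonyl groups on neighbouring carbons. C7 holds no bond to silicon at either end. It is bonded to C5 and O1, the two atoms that lose and gain the bond to silicon, and the changed group sits on it, next to both. Both products are silyl enol ethers with C5 as the methylene end; the ring of the cyclopropyl member and the aldehyde of the formyl member come through intact.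

One set of geometries, from B3LYP-D3(BJ)/def2-SVP, serves both levels; the barriers are told in electronic energy, in the gas phase; a gap is called only where it is larger than 1.0 kcal/mol; both members' barriers are counted from the reactant at its lowest located minimum.

The barriers at B3LYP-D3(BJ)/def2-SVP are 34.1 kcal/mol for the cyclopropyl member and 37.1 kcal/mol for the formyl member: the two lie 3.0 kcal/mol apart, and the cyclopropyl member has the lower barrier.

The cyclopropyl member's barrier stands at 30.6 kcal/mol and the formyl member's at 34.2 kcal/mol at ωB97M-V/def2-TZVP; the gap is 3.6 kcal/mol, and the lower barrier is the cyclopropyl member's.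

Going from B3LYP-D3(BJ)/def2-SVP to ωB97M-V/def2-TZVP, the barrier of the cyclopropyl member moves by -3.5 kcal/mol, that of the formyl member by -2.9 kcal/mol; with its sign, as the formyl member's barrier less the cyclopropyl member's, the gap reads +3.0 kcal/mol and then +3.6 kcal/mol: a move of 0.6 kcal/mol.

With 196 pairs of 185 reactions of this class counted, a barrier's move has a median size of 3.4 kcal/mol, a gap's move one of 0.4 kcal/mol, and eight of ten gaps move by no more than 0.8 kcal/mol; where the gap is called at B3LYP-D3(BJ)/def2-SVP, in 127 pairs, the order holds at ωB97M-V/def2-TZVP in 117, turns in none and is too close to call in 10; this pair is one of those counted.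

If a further pair of this class is in question, carry the gap over from B3LYP-D3(BJ)/def2-SVP to ωB97M-V/def2-TZVP unchanged and allow 0.8 kcal/mol, which covers eight cases of ten; a single barrier is another matter: its median move, 3.4 kcal/mol, is at least twice the gap's, 0.4 kcal/mol; how true either level is lies outside these numbers.

With 0.6 kcal/mol, the move of this pair's gap lies within the 0.8 kcal/mol that eight of ten keep; the pair's order holds: the cyclopropyl member has the lower barrier at B3LYP-D3(BJ)/def2-SVP and at ωB97M-V/def2-TZVP.

How often such an estimate holds was counted on some computed cases of the class; for further cases it may hold less often.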